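Notes on one ring closure, for later use. The forecaster could see the structures, the bonds that change, the level and the medium, and that was all: no energy, no distance, no bond order and no charge from the calculation. The reaction as drawn is `C/[N:5]=[C:1](C)/[C:8](C)=[C:2](/C)N>>C[N:5]1[C:2](C)(N)[C:8](C)=[C:1]1C`.

Reading it from left to right, the open chain runs N5, C1, C8, C2. N5 carries a methyl group, C1 and C8 carry one methyl group each, and C2 carries a methyl group and an amino group. On the left, N5 is double-bonded to C1 and C8 is double-bonded to C2. On the right, C2 and N5 are joined, so a four-membered ring closes from N5, C1, C8 and C2. C2 now has four single bonds, and the one double bond of the ring lies between C1 and C8. The C2-N5 bond forms. C8-C2 drops to a single bond, C1-C8 rises to a double bond, and C1-N5 drops to a single bond. One bond forms and none breaks. Three questions come from this drawing: how high is the climb, how long is the new bond at the top, and where on the path does the top lie?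

The forecaster pictured a thermal electrocyclic closure of the conjugated chain. The forecaster reasoned that the closure should run uphill because a conjugated chain would be traded for a small ring with one saturated carbon. The forecaster expected the amino group on C2 to help somewhat. It reasoned that C2 would take on some carbocation-like character and that the amino lone pair would stabilize it. The forecaster expected the methyl groups on C1, C8 and C2 to raise the barrier somewhat. The forecaster judged that the two effects would partly cancel, and it inferred a figure for the barrier from that balance. The forecaster reasoned that a carbon-nitrogen bond forming in such a closure would be a bit shorter than a carbon-carbon one at that point. The forecaster concluded that the transition state would be late since the closure would run uphill.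

Over to the calculation. What follows is electronic energy at ωB97M-V/def2-TZVP on geometries from B3LYP-D3(BJ)/def2-SVP in the gas phase wherever nothing else is named, with each barrier counted from the minimum at the reactant end of the path. The balance of the whole closure is a reaction energy of 15.5 kcal/mol in electronic energy between the minima at the two ends of the path at ωB97M-V/def2-TZVP//B3LYP-D3(BJ)/def2-SVP in the gas phase. The climb comes out as a barrier in electronic energy above the minimum at the reactant end of the path at ωB97M-V/def2-TZVP//B3LYP-D3(BJ)/def2-SVP in the gas phase that comes to 43.0 kcal/mol. The blind forecast of 42.0 kcal/mol for the barrier in electronic energy above the minimum at the reactant end of the path at ωB97M-V/def2-TZVP//B3LYP-D3(BJ)/def2-SVP in the gas phase came out 1.0 kcal/mol too low, which counts as a hit.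

Now the new bond. The optimised structures have a C2-N5 distance of 1.54 Å at the product end of the path and a C2-N5 distance of 2.21 Å at the transition state. As for that distance, the forecast of 2.02 Å for C2-N5 came out 0.19 Å too short.

Next, the electrons. The charges are IAO charges and the bond orders are of Wiberg's kind, in the IAO basis, at B3LYP-D3(BJ)/def2-SVP. C2 has a charge of 0.17 e on C2 at the reactant end of the path and a charge of 0.28 e on C2 at the transition state. N5 has a charge of -0.35 e on N5 at the reactant end of the path and a charge of -0.39 e on N5 at the transition state.

The four changing bonds remain. The new ring bond has a C2-N5 bond order of 0.33, and the other three stand at a C8-C2 bond order of 1.14, a C1-C8 bond order of 1.43 and a C1-N5 bond order of 1.42. C2-N5 has covered 32% of the way to its product bond order. Along the path the bonds change in one stage. Concerning position along the path, the blind forecast that the transition state would be late does not hold: the transition state is early.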